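`[cH:6]1[cH:1][n:8][n:2][cH:11][n:4]1.CC(=O)N[C:3](C)=[CH2:7]>>CC(=O)N[C@:3]1(C)[C@H:1]2[CH:6]=[N:4][C@H:11]([N:2]=[N:8]2)[CH2:7]1`

`[cH:6]1[cH:1][n:8][n:2][cH:11][n:4]1.C[C:3](C)=[CH2:7]>>C[C:3]1(C)[C@H:1]2[CH:6]=[N:4][C@H:11]([N:2]=[N:8]2)[CH2:7]1`

Taken from left to right as drawn, each of the two reactions is a Diels-Alder reaction of an azine with an alkene or allene.

The single change between the two reactions is the group on C3: the acetamido member has an acetamido group there, bound through its nitrogen, and the methyl member has a methyl group. On the left-hand side of each reaction stand two separate molecules. One is a six-membered ring of three carbon and three nitrogen atoms, with N8 bonded to N2 and with N4 between C6 and C11. The other is an alkene whose C3-C7 double bond joins a terminal methylene carbon, C7, to C3, which also bears a methyl group beside the varied group. On the right-hand side of each reaction stands one bicyclic molecule. Two bonds form, C1-C3 and C11-C7, and they join the two molecules. The C3-C7 double bond drops to a single bond. In the six-membered ring of the left-hand side, N8-N2 and C6-N4 rise to double bonds, and C1-N8, N2-C11, C6-C1 and C11-N4 drop to single bonds. C1 and C11 are the bridgeheads of the right-hand side, linked by three two-atom bridges: C3 with C7, N8 with N2, and C6 with N4. The varied group stands directly on an atom whose bonds change, on both sides: on the alkene carbon C3 at the left, and at the right on C3 as the ring carbon bonded to C1 and C7.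

The level B3LYP-D3(BJ)/def2-SVP and the gas phase are common to the four reaction energies; the same structures, optimised at B3LYP-D3(BJ)/def2-SVP, are used for both kinds of energy, and the harmonic frequencies come from that level; both reaction energies are defined alike: the difference between the separate, relaxed molecules of the two sides, with the left-hand side subtracted; two reaction energies within 1.0 kcal/mol of each other are too close to call; otherwise the more negative one is named as the lower; each free energy is that of ideal gases at 1 atm and 298.15 K; two molecules end as one in both reactions: translation and rotation are given up for vibration, a loss of entropy that the free energy counts and the electronic energy does not. In electronic energy the reaction energy of the acetamido member is -12.0 kcal/mol and that of the methyl member -13.7 kcal/mol: the methyl member is lower in reaction energy by 1.7 kcal/mol. The reaction energies in free energy are 6.9 kcal/mol (the acetamido member) and 4.4 kcal/mol (the methyl member): a difference of 2.5 kcal/mol, and the methyl member lies lower. On paper, the methyl member's reaction forwards and the acetamido member's backwards add up to an exchange, whose energy is the methyl member's reaction energy less the acetamido member's. From electronic energy to free energy, +18.9 kcal/mol is the shift of the acetamido member's reaction energy and +18.1 kcal/mol that of the methyl member's; with its sign, the difference is -1.7 kcal/mol before and -2.5 kcal/mol after the change, 0.8 kcal/mol apart. For this class the count runs over 319 pairs, which draw on 277 reactions: the median sizes are 18.9 kcal/mol for the shift of a reaction energy and 0.6 kcal/mol for the change of a difference; in eight pairs out of ten the change stays at 1.1 kcal/mol or less; for the 233 pairs that can be ranked in electronic energy, the ranking in free energy is the same in 213, reversed in none and too close to call in 20; this pair was itself counted for the class. On a further pair from this class, the difference in electronic energy is kept as the estimate in free energy, with 1.1 kcal/mol either way covering eight cases out of ten; of the 233 ranked pairs the ranking survives in 213; a difference changes by 0.6 kcal/mol in the median, a reaction energy on its own shifts by 18.9 kcal/mol: at least twice as much; what is measured is the change of the kind of energy, not the error of the harmonic treatment. For this pair the rule is off by 0.8 kcal/mol, a miss within the 1.1 kcal/mol that covers eight pairs in ten; in electronic energy as in free energy, the lower reaction energy belongs to the methyl member.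

How often such an estimate holds was counted on some computed cases of the class; for further cases it may hold less often.

The electronic reaction energies are better taken from ωB97M-V/def2-TZVP, which on the same geometries gives -17.3 kcal/mol for the acetamido member and -17.8 kcal/mol for the methyl member. By those values the two reaction energies are too close to rank.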